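`C[c:6]1[n:8][n:7][cH:4][n:11][n:3]1.CS(=O)(=O)[C:10](C)=[CH2:2]`

Start with the bonds at stake, C6-C10 and C4-C2, and read them off the reaction as drawn: `C[c:6]1[n:8][n:7][cH:4][n:11][n:3]1.CS(=O)(=O)[C:10](C)=[CH2:2]>>CS(=O)(=O)[C@:10]1(C)[C@:6]2(C)[N:8]=[N:7][C@@H:4]([N:11]=[N:3]2)[CH2:2]1`. As drawn, from left to right, this step is a Diels-Alder reaction of an azine with an alkene.

What is each molecule? The azine `C[c:6]1[n:8][n:7][cH:4][n:11][n:3]1` is a six-membered ring of four nitrogens and two carbons, and you walk round it as C6, N8, N7, C4, N11, N3. The alkene `[CH2:2]=[C:10](C)S(C)(=O)=O` has its double bond between C10 and C2. The product `C[C@:10]1(S(C)(=O)=O)[CH2:2][C@H:4]2[N:7]=[N:8][C@:6]1(C)[N:3]=[N:11]2` is a bridged bicyclic structure. Its bridgeheads are C6 and C4, and three bridges of two atoms each join them: N8 and N7, N3 and N11, C10 and C2. Count the atoms on both sides of the arrow and you find that nothing leaves: all four nitrogens of the azine stand in the product.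

Which bonds are made? Two: C6-C10 forms and C4-C2 forms. Which are broken? As drawn, none is lost outright, and every remaining change is a change of bond order. C10-C2 drops to a single bond. Inside the azine ring, C6-N3, C6-N8, N11-C4 and N7-C4 drop to single bonds, while N3-N11 and N8-N7 rise to double bonds. So you can trace the whole step on the drawing: two new bonds between the molecules, and two nitrogen-nitrogen double bonds in the product.

Now, what do the reacting atoms carry? C6 carries a methyl group and C4 a hydrogen. Each has two ring nitrogens as neighbours: N8 and N3 on C6, N7 and N11 on C4. On the alkene, C10 carries a methyl group and a methanesulfonyl group, whose sulfur bears two oxygens and a methyl group of its own. C2 is a methylene end with two hydrogens. Which atom meets which? C6, with its methyl group, meets C10, with its two substituents, and C4, with its hydrogen, meets C2. Look at the product once again. C6 and C10 are now neighbours, and each holds four bonds to atoms other than hydrogen. C4 keeps its hydrogen and C2 its two hydrogens.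

A bond's progress is the share made of its change in Wiberg bond order from end to end of the path; the energies, electronic, in the gas phase, at B3LYP-D3(BJ)/def2-SVP, count from the complex of the two partners. The barrier comes to 20.9 kcal/mol, the reaction energy to -13.5 kcal/mol. The saddle point in numbers: C6-C10 2.34 Å (bond order 0.29) and C4-C2 2.03 Å (bond order 0.43). On the mean the two forming bonds have come 38% of their way at the saddle point; the 210 steps of its class computed alike show a median of 42%, eight of ten between 39% and 44%: this step lies at the lower edge of that span, within a point of its end. Of these steps the half with a reaction energy of -7.0 kcal/mol or under has its saddle points at a median of 41%, the other half at 43%: in this class the bonds have come less far at the saddle points of the more downhill steps; this step is of the more downhill half. Three classes computed alike, in the order of their median reaction energies, each with that median and with the median of how far the bonds have come at its saddle points: a retro-Diels-Alder loss of dinitrogen from a 3,6-dihydropyridazine to a diene, 274 steps: -31.5 kcal/mol, 38%; a 1,3-dipolar cycloaddition of an azide to an alkene, 434 steps: -21.0 kcal/mol, 35%; this step's class, 210 steps: -7.0 kcal/mol, 42%. Within 3 points of the median of this step's class: there lie eight of ten or more of its steps, and so much a next step of the class has to allow for; less far the more downhill that next step is. At the more reliable ωB97M-V/def2-TZVP the median reaction energy for this step's class would be about -13 kcal/mol in place of -7.0 kcal/mol.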